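Which bonds have to be made and broken, and between which named atoms, in `C[N:1]=[C:2]=[N:3]c1ncco1.C[C:7](=[O:8])[OH:10]>>C/[N:1]=[C:2](/[NH:3]c1ncco1)[O:8][C:7](C)=[O:10]`?

The step drawn here, read from left to right, is an addition of a carboxylic acid to a carbodiimide over a ring of six, giving the O-acylisourea.

N3-H10 and C2-O8 form, and O10-H10 breaks.

What are the two molecules? The carbodiimide has C2 as its central carbon, double-bonded to N1 and to N3. N1 carries a methyl group. N3 carries a five-membered ring of three carbons, one nitrogen and one oxygen, attached through the ring carbon that stands between the ring nitrogen and the ring oxygen. The carboxylic acid is acetic acid: C7 carries a methyl group, the doubly bonded O8 and the hydroxyl oxygen O10, which holds H10.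

What changes at the reacting atoms? H10 passes from O10 to N3, and N3-C2 drops to a single bond. At the acid, O8-C7 drops to a single bond and C7-O10 rises to a double bond.

What stands at C2 in the product? C2 is bound to N1, N3 and O8 and carries no hydrogen. N3 is bound to the former H10, C2 and the ring, and O8 links C2 to the acetyl carbon C7.

No structure was relaxed in a solvent model: each such model acts on the gas-phase geometries as they are; every barrier here is an electronic energy at B3LYP-D3(BJ)/def2-SVP; as its zero a barrier has the separated molecules. This step's barrier is 4.4 kcal/mol in the gas phase and 8.5 kcal/mol in a conductor-like polarizable continuum model of acetonitrile, and the shift is +4.1 kcal/mol. In the class as counted, 53 steps, a median shift of +4.2 kcal/mol is found, and a span of +2.9 kcal/mol to +4.7 kcal/mol for eight of ten; this step is not one of the counted; it lies within that span. When a further step of the class is taken up, its barrier in the gas phase plus 4.2 kcal/mol stands for the one in the conductor-like model of acetonitrile, plus or minus 1.3 kcal/mol, the farthest that the span runs from its median; no error of a continuum model is in that margin, only the spread of the shift. With this step's own numbers the rule reads 4.4 kcal/mol plus 4.2 kcal/mol, or 8.6 kcal/mol, and the calculation in the conductor-like model of acetonitrile has 8.5 kcal/mol; the two lie 0.1 kcal/mol apart, inside the margin; without the 4.2 kcal/mol of the rule the gap is 4.1 kcal/mol. On the same geometries the more reliable ωB97M-V/def2-TZVP gives this step a gas-phase barrier of 10.2 kcal/mol.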